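The reactant `NC[C:2]1([CH2:6][NH2:7])O[C:3]1=O` is a three-membered lactone ring made of C2, the ring oxygen and the carbonyl carbon C3. C2 is the fully substituted ring carbon and carries two aminomethyl arms. One arm is the methylene C6 with the primary amine N7 on it; the other arm has the same constitution and appears unchanged in the product. C3 bears the exocyclic carbonyl oxygen and is joined to both C2 and the ring oxygen. The product `NC[C:2](O[C:3](=O)[NH2:7])=[CH2:6]` is an open-chain carbamate in which the former ring oxygen links C2 to C3, N7 sits on C3, and C6 is a terminal methylene carbon.

Comparing the two drawings fixes what has to happen. The bond C3-N7 forms. The bond C3-C2 breaks, which opens the small ring. The bond N7-C6 breaks, so the amine leaves its methylene carbon. The bond C2-C6 rises to a double bond. The four atoms C2, C3, N7 and C6 make up the ring of four reacting atoms at the transition state, and the amino group is in effect handed from C6 to C3 across it.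

The drawings leave several things open. In what sequence do C3-N7 and C3-C2 change? Where along the path does the transition state lie, and what do the three bonds look like there? How high is the barrier?

For the description of the bonds, charges are IAO charges and bond orders are Wiberg bond orders in the IAO basis. On the sequence of the new carbon-nitrogen bond and the ring bond, the calculation finds that along the path C3-N7 changes before C3-C2.

To follow the energy, a convention is needed: energies are given in electronic energy at B3LYP-D3(BJ)/def2-SVP in the gas phase, unless something else is named, and a barrier is counted from the minimum at the reactant end of the path. The place to inspect is the top of the profile, where all three bonds around the four-atom ring can be read side by side: 54% into the stretch of the path in which the bonds change, the electronic energy at B3LYP-D3(BJ)/def2-SVP in the gas phase stands at 52.4 kcal/mol above the minimum at the reactant end of the path; C3-N7 is 1.53 Å long (bond order 0.83), C3-C2 is 1.64 Å long (0.56), N7-C6 is 1.97 Å long (0.49). The climb to this point appears as a barrier in electronic energy above the minimum at the reactant end of the path at B3LYP-D3(BJ)/def2-SVP in the gas phase that comes to 52.4 kcal/mol. A single-point evaluation on the same geometries returns a barrier in electronic energy above the minimum at the reactant end of the path at ωB97M-V/def2-TZVP//B3LYP-D3(BJ)/def2-SVP in the gas phase that comes to 56.4 kcal/mol.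

What remains is the product end of the stretch. There the quantities to look at are the length of the carbamate carbon-nitrogen bond, the separation of the two former ring carbons, and the distance of N7 from the methylene carbon it has left: 99% into the stretch of the path in which the bonds change, the electronic energy at B3LYP-D3(BJ)/def2-SVP in the gas phase stands at 2.2 kcal/mol above the minimum at the reactant end of the path; C3-N7 is 1.42 Å long (bond order 1.07), C3-C2 is 2.13 Å long (0.04), N7-C6 is 2.62 Å long (0.01).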